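To the forecaster, the structures showed a loss of molecular hydrogen from a single carbon. The reactant `O=C1C[O:2][CH2:5]1` is a four-membered ring holding one ring oxygen and one carbonyl group. C5 is a ring methylene carbon, bonded to the ring oxygen O2 on one side and to the carbonyl carbon on the other, and it carries the two hydrogens H5a and H5b. In the labelled reaction `O=C1C[O:2][CH2:5]1>>[H][H].[O-]C1=[C:5]=[O+:2]C1` three bonds change as drawn. C5-H5a breaks, C5-H5b breaks, and H5a-H5b forms. The three reacting atoms C5, H5a and H5b make up a three-membered ring at the transition state. The products are dihydrogen and `[O-]C1=[C:5]=[O+:2]C1`, drawn with a negative formal charge on the former carbonyl oxygen and a positive one on O2.

The forecaster reasoned that C5 would be left as a carbene-like centre with only two bonds. It reasoned that O2 would lend a lone pair to this centre, and that the carbonyl group would take up electron density from it. The forecaster judged that this support could not pay for building a four-membered ring with two cumulated double bonds at one carbon. A three-centre extrusion of hydrogen from one carbon was expected to carry an intrinsic cost of its own. The forecaster guessed the barrier in the range that it thought typical of carbene-forming extrusions of dihydrogen. The forecaster argued that a costly product should pull the transition state toward the product side, so a late saddle point was expected. The forecaster pictured the motion as one hydrogen migrating onto the other while still partly attached. The two carbon-hydrogen distances were therefore expected to be unequal, with C5-H5b guessed as the more stretched and C5-H5a as the less stretched of the two.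

The geometry comes before the energy. At the start the calculation gives C5-H5a measuring 1.11 Å at the reactant end of the path and C5-H5b measuring 1.11 Å. The saddle point found by the calculation shows lengths of 0.88 Å for H5a-H5b and 1.96 Å for C5-H5a and 1.39 Å for C5-H5b at the transition state, and it carries a single imaginary frequency of 695i cm-1. For the free product molecule the calculation gives H5a-H5b measuring 0.76 Å at the product end of the path. On the two bonds from carbon to hydrogen, C5-H5a at the transition state, 1.96 Å, is longer than C5-H5b, 1.39 Å.

How far have the bonds changed at this point? For what comes next, the bond orders are of Wiberg's kind, in the IAO basis and the charges are IAO charges, at B3LYP-D3(BJ)/def2-SVP. According to the calculation, the bond order of C5-H5a at the transition state, 0.33, is smaller than that of C5-H5b, 0.42. The new bond between the hydrogens is found with an H5a-H5b bond order of 0.54 at the transition state, and the ring oxygen's bond to the carbon with an O2-C5 bond order of 1.29. As for progress, on average the three forming and breaking bonds stand at 59% of their change in bond order. The calculation also finds that the path has a single stage.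

The imaginary mode tells which stretches carry the motion over the saddle. In it, C5-H5a makes up 48% of the stretching of the three forming and breaking bonds in the imaginary mode, and C5-H5b makes up 42% of the stretching of the three forming and breaking bonds in the imaginary mode.

The question of height remains. For the energies, the level is ωB97M-V/def2-TZVP//B3LYP-D3(BJ)/def2-SVP in the gas phase and the energies are given in electronic energy, unless something else is named; a barrier is counted from the minimum at the reactant end of the path. The calculation gives a barrier of 92.7 kcal/mol in electronic energy above the minimum at the reactant end of the path at ωB97M-V/def2-TZVP//B3LYP-D3(BJ)/def2-SVP in the gas phase. For the step from end to end it gives a reaction energy of 81.4 kcal/mol in electronic energy between the minima at the two ends of the path at ωB97M-V/def2-TZVP//B3LYP-D3(BJ)/def2-SVP in the gas phase.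

The guesses can now be held against these numbers one at a time. On the height: the blind forecast of 92.0 kcal/mol for the barrier in electronic energy above the minimum at the reactant end of the path at ωB97M-V/def2-TZVP//B3LYP-D3(BJ)/def2-SVP in the gas phase came out 0.7 kcal/mol too low, which counts as a hit. On the place of the saddle point along the path: the blind forecast that the transition state would be late does not hold: the saddle point is central. On the bond from carbon to H5a: the blind forecast of 1.35 Å for C5-H5a at the transition state came out 0.61 Å too short. On the bond from carbon to H5b: the forecast of 1.65 Å for C5-H5b came out 0.26 Å too long.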